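What happens, bond by bond, when the ring sulfone in `CN(C)C(=O)[C:1]1=[CH:3][CH:4]=[CH:10][CH2:2][S:5](=O)(=O)[CH2:7]1>>CN(C)C(=O)[C:1](/[CH:3]=[CH:4]\[CH:10]=[CH2:2])=[CH2:7].O=[S:5]=O` gives up sulfur dioxide, and how high is the climb?

The ring of the sulfone has seven members. S5 bears two oxygens and stands in the ring between two methylene carbons, C2 and C7. C7 is joined to C1, which carries the dimethylamide group and is doubly bonded to C3. C2 is joined to C10, which is doubly bonded to C4, and C3 and C4 are linked by a single bond. C2-S5 and C7-S5 break, which leaves S5 with its two oxygens as sulfur dioxide. In the drawing, C2-C10 rises to a double bond, C4-C3 rises to a double bond and C1-C7 rises to a double bond. C10-C4 drops to a single bond and C3-C1 drops to a single bond.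

As drawn, from left to right, this step is a cheletropic loss of sulfur dioxide from a 2,7-dihydrothiepine 1,1-dioxide to a hexa-1,3,5-triene whose middle double bond is cis along the chain.

From the structures one would expect the open conjugated triene and the release of sulfur dioxide to make the step strongly downhill. The forecaster reasoned that such a downhill step should reach an early transition state. The forecaster judged that a flexible ring should let C2 and C7 twist as the step requires, and it expected that to keep the barrier down. The forecaster reasoned, mistakenly, that the dimethylamide group on C1 should take up the electron density building on C7, which conjugation can carry to C3 and C10 but not to C1 or its amide. On the same mistaken view, C2 was thought to have no such partner, though charge on C2 can reach C1 and its amide through the diene. It reasoned that C7-S5 should stretch first and that C2-S5 should follow. Both bonds should still break in a single event with one transition state and no intermediate, so the forecaster concluded that the path should run in one stage.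

Unless something else is named, an energy here is an electronic energy at B3LYP-D3(BJ)/def2-SVP in the gas phase, and a barrier is counted from the minimum at the reactant end of the path. Charges are IAO charges and bond orders are Wiberg bond orders in the IAO basis.

Take S5 and its two neighbours C2 and C7. 2% into the stretch of the path in which the bonds change, the electronic energy at B3LYP-D3(BJ)/def2-SVP in the gas phase stands at 3.3 kcal/mol above the minimum at the reactant end of the path; C2-S5 is 1.87 Å long (bond order 0.70), C7-S5 is 1.94 Å long (0.66).

Where does the transition state lie? The transition state comes at 48% of the stretch of the path in which the bonds change. Back at C2 and C7, 48% into the stretch of the path in which the bonds change, the electronic energy at B3LYP-D3(BJ)/def2-SVP in the gas phase stands at 19.6 kcal/mol above the minimum at the reactant end of the path; C2-S5 is 2.32 Å long (bond order 0.30), C7-S5 is 2.45 Å long (0.23). On the position of this point, the blind forecast that the transition state would be early does not hold: judged by how far the bond changes have come at the transition state, 65% on average (under 40% early, over 60% late), the transition state is late; the per cent of the stretch says where it lies on the way, which is another measure.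

Do the two carbon-sulfur bonds change together or one after the other? C2-S5 is half changed at 41% of the stretch of the path in which the bonds change, and C7-S5 is half changed at 36% of that stretch. As to the sequence, the blind forecast that C7-S5 would change before C2-S5 along the path has the numbers leaning its way: they put C7-S5 ahead, though not by enough on every measure for a firm call. The forecast that the path would run in one stage holds: the path has a single stage.

How high is the climb over the transition state? The step carries a barrier of 35.9 kcal/mol in electronic energy above the minimum at the reactant end of the path at ωB97M-V/def2-TZVP//B3LYP-D3(BJ)/def2-SVP in the gas phase. The path itself has a barrier of 19.6 kcal/mol in electronic energy above the minimum at the reactant end of the path at B3LYP-D3(BJ)/def2-SVP in the gas phase. The blind forecast of 27.0 kcal/mol for the barrier in electronic energy above the minimum at the reactant end of the path at B3LYP-D3(BJ)/def2-SVP in the gas phase lies 7.4 kcal/mol over the calculated value.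

Further on, the point at 48% of the stretch of the path in which the bonds change is not the path's end: its energy stands 5.8 kcal/mol above the minimum at the product end of the path. The step has a reaction energy of 13.8 kcal/mol in electronic energy between the minima at the two ends of the path at B3LYP-D3(BJ)/def2-SVP in the gas phase. At this level the step is uphill, so the expectation that it would be strongly downhill does not hold. B3LYP-D3(BJ)/def2-SVP puts this step's reaction energy too low: on the same geometries ωB97M-V/def2-TZVP gives +21.5 kcal/mol.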